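Two molecules stand on the reactant side of `[H]/[N:1]=[CH:6]\C.C[C:2](=O)[C:8](N)=O>>C[C:2](=O)[NH:1][C@@H:6](C)[C:8](N)=O`. One is an imine, with a hydrogen on the nitrogen and a methyl group on the carbon. The other joins an acetyl group directly to a primary amide carbonyl. On the way to the product C8-C6 forms, C2-N1 forms and C8-C2 breaks, and the reacting atoms make a ring of four atoms at the transition state.

As for the names, partner A is `C[C:2](=O)[C:8](N)=O`, which bears C2 and C8, and partner B is `[H]/[N:1]=[CH:6]\C`, which bears N1 and C6. In the calculation, where the path begins, the two partners lie side by side in one complex.

Reactant end of the path, transition state, product end: in that order, the labelled atoms' IAO charges, at B3LYP-D3(BJ)/def2-SVP, in e: C8 0.38, 0.25, 0.42; C2 0.35, 0.38, 0.43; N1 -0.43, -0.33, -0.31; C6 0.07, 0.12, -0.04.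

C8 is the carbonyl carbon of the primary amide group, next to the acetyl carbon C2 in the drawing. C8 is more negative at the transition state than at either end of the path: by 0.13 e than at the reactant end, by 0.17 e than at the product end.

The imine is counted whole, nitrogen N1, carbon C6 and the methyl group alike: partner B as a whole bears a net charge of +0.28 e at the transition state: it has given up that much negative charge to the other partner.

Bond by bond, the Wiberg order (IAO basis, at B3LYP-D3(BJ)/def2-SVP) at the reactant end of the path, the transition state, the product end: C8-C6 0.00, 0.20, 0.91; C2-N1 0.01, 0.76, 1.25; C8-C2 0.89, 0.40, 0.01; C6-N1 1.97, 1.37, 0.97.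

C2-N1 joins the acetyl carbon to the imine nitrogen, and C8-C6 joins the amide carbon to the imine carbon. By the computed orders, of the bonds that form or break, C2-N1, which forms, has come furthest at the transition state, 61% of its change in bond order, and C8-C6, which forms, least, 22%.

The C8-C2 bond lies inside partner A, between its two carbonyl carbons, and the C6-N1 bond inside partner B. To reach its shape at the transition state partner A needs 56.5 kcal/mol of electronic energy and partner B 6.9 kcal/mol at B3LYP-D3(BJ)/def2-SVP in the gas phase: the larger part of the distortion is partner A's. Beside that cost the calculation sets an electronic interaction energy of -16.6 kcal/mol between the two distorted partners at the transition state at B3LYP-D3(BJ)/def2-SVP in the gas phase.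

Reactant end of the path, transition state, product end: in that order, the sum of the Wiberg orders of the changing bonds that end at one atom: C8 (C8-C6 and C8-C2): 0.89, 0.60, 0.92, the transition state's the lowest of the three.

Of every 100 labelled atoms, in the steps computed for this set as this one was, that have two or more changing bonds and are more negative at the transition state than at either end of the path, the sum of these bonds' orders is lowest at the transition state, by 0.10 or more against both ends, in 95, neither lowest nor highest by that much in 5, and highest in 0; C8 is one of the 95 with the lowest sum at the transition state.

For the passage of the amide carbon C8 from the acetyl carbon to the imine carbon, the calculation gives a barrier of 52.9 kcal/mol in electronic energy above the separated molecules at ωB97M-V/def2-TZVP//B3LYP-D3(BJ)/def2-SVP in the gas phase.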